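Question: how does the ring of `CC1=C(N)N=NC1` open to `C=C(C)C(N)=[N+]=[N-]`, where along the path does the transition state lie, and how high is the barrier?

Start with the groups on the reacting atoms. With labels the reactant is `C[C:1]1=[C:3](N)[N:8]=[N:5][CH2:2]1`, a ring of five atoms. C1 carries a methyl group and is drawn with a double bond to C3. C3 carries an amino group and is joined to N8. N8 is drawn with a double bond to N5, and N5 is joined to the methylene carbon C2, which closes the ring back to C1. In the product `C[C:1]([C:3](N)=[N+:8]=[N-:5])=[CH2:2]` the chain is open. C2-N5 breaks. C2-C1 rises to a double bond, which leaves C2 as a terminal methylene end. C3-C1 drops to a single bond, and C3-N8 rises to a double bond. N8 and N5 remain on C3 as a diazo group, drawn with a positive formal charge on N8 and a negative one on N5.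

What would one expect from these structures alone? The forecaster reasoned that only one bond is cut and no new one is made, so that the path should pass through a single transition state with no intermediate. The forecaster thought, probably mistakenly, that the amino group on C3 would support the diazo unit of the open form by donating its lone pair (a diazo carbon is already electron-rich, and is usually stabilised by π acceptors rather than donors). It reasoned that the methyl group on C1 would contribute next to nothing. The forecaster judged that the opening should still cost energy overall, since it thought the closed form to be the steadier of the two. From that the forecaster inferred that the transition state should look like the open product. For the barrier the forecaster argued that a weak link between carbon and nitrogen, eased by the supposed support from the amino group, should keep the cost down.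

Now the path itself, from the reactant end onward. Two conventions come in here: what follows is electronic energy at B3LYP-D3(BJ)/def2-SVP in the gas phase wherever nothing else is named, with each barrier counted from the minimum at the reactant end of the path, and by bond order is meant the Wiberg bond order in the IAO basis. The bond to watch is the one that closes the ring at the methylene carbon. Near the start of the stretch, at 3% of the stretch of the path in which the bonds change the electronic energy at B3LYP-D3(BJ)/def2-SVP in the gas phase is 6.9 kcal/mol above the minimum at the reactant end of the path, with C2-N5 at 1.60 Å (bond order 0.95). The next thing to look at is the same bond in the middle of the stretch, where at 51% of that stretch the energy is 34.7 kcal/mol, with C2-N5 at 2.17 Å (bond order 0.54). Where is the top of the path? In the calculation the transition state comes at 63% of the stretch of the path in which the bonds change. As to its position, the blind forecast that the transition state would be late holds: judged by how far the bond changes have come, the transition state is late. On the course of the bond changes, the forecast that the path would run in one stage holds: along the path the bonds change in one stage.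

What remains is the height of the saddle point. The path has a barrier in electronic energy above the minimum at the reactant end of the path at B3LYP-D3(BJ)/def2-SVP in the gas phase that comes to 36.3 kcal/mol. A single-point energy on the same geometries yields a barrier in electronic energy above the minimum at the reactant end of the path at ωB97M-V/def2-TZVP//B3LYP-D3(BJ)/def2-SVP in the gas phase that comes to 43.3 kcal/mol. The blind forecast of 26.0 kcal/mol for the barrier in electronic energy above the minimum at the reactant end of the path at B3LYP-D3(BJ)/def2-SVP in the gas phase lies 10.3 kcal/mol under the calculated value.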